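`[H]/N=C/[CH2:4][C-:6]=[NH2+:8]`

Question: follow the shift of hydrogen H4 from C4 to C6 in `[H]/N=C/[CH2:4][C-:6]=[NH2+:8]` along its computed path, and say where the transition state lies and what the barrier is.

At the reactant end of the path every bond is still as drawn. The molecule is a chain. An imine group at one end is joined to C4, C4 carries H4, and C4 is joined to C6. C6 is drawn with a negative formal charge and with a double bond to N8, which bears two hydrogens and a positive formal charge. C6 has no hydrogen of its own. The product is `[H]/N=C/[CH:4]=[CH:6]\[NH2:8]`, a neutral chain without formal charges.

Comparing the two structures tells which bonds take part. C4-H4 breaks. C6-H4 forms. N8-C6 drops to a single bond, and C6-C4 rises to a double bond. H4 moves between two carbons that are themselves bonded, so at the transition state C4, C6 and H4 form a ring of three atoms. N8 stands outside that ring, and with it the bond N8-C6.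

Three things are open. Where do C4, C6 and H4 stand at the start of the stretch in which the bonds change, and what is the energy there? Where on that stretch does the transition state come? How high is the barrier?

Two conventions come before any value. On the bonds, bond orders are Wiberg bond orders in the IAO basis and charges are IAO charges. On the energies, what follows is electronic energy at B3LYP-D3(BJ)/def2-SVP in the gas phase wherever nothing else is named, with each barrier counted from the minimum at the reactant end of the path.

The place to look at the start of the stretch is H4 and its distances to the two carbons. In the calculation, 1% into the stretch of the path in which the bonds change, the electronic energy at B3LYP-D3(BJ)/def2-SVP in the gas phase stands at 9.6 kcal/mol above the minimum at the reactant end of the path; C6-H4 is 1.95 Å long (bond order 0.03), C4-H4 is 1.12 Å long (0.87).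

Does the path pass through an intermediate on the way? According to the calculation, the path has a single stage.

Next comes the position of the saddle point. On this path the transition state comes at 58% of the stretch of the path in which the bonds change. What do the two bonds to H4 look like there? At that place, 58% into the stretch of the path in which the bonds change, the electronic energy at B3LYP-D3(BJ)/def2-SVP in the gas phase stands at 30.8 kcal/mol above the minimum at the reactant end of the path; C6-H4 is 1.32 Å long (bond order 0.44), C4-H4 is 1.33 Å long (0.44). As for its character, judged by how far the bond changes have come, the transition state is central.

How are the two bonds to H4 timed along the path? For the bond that breaks, C4-H4 reaches half of its change at 57% of the stretch of the path in which the bonds change. For the bond that forms, C6-H4 reaches half of its change at 60% of that stretch.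

Beyond the saddle point the thing to watch is again H4, now on the side of C6. What are its distances to the two carbons on the way to the product, and where does the energy stand? The computed path shows that 76% into the stretch of the path in which the bonds change, the electronic energy at B3LYP-D3(BJ)/def2-SVP in the gas phase stands at 23.3 kcal/mol above the minimum at the reactant end of the path; C6-H4 is 1.21 Å long (bond order 0.71), C4-H4 is 1.52 Å long (0.20).

What remains is the height of the barrier. The path itself yields a barrier of 30.8 kcal/mol in electronic energy above the minimum at the reactant end of the path at B3LYP-D3(BJ)/def2-SVP in the gas phase. A single-point energy on the same geometries gives a barrier of 31.8 kcal/mol in electronic energy above the minimum at the reactant end of the path at ωB97M-V/def2-TZVP//B3LYP-D3(BJ)/def2-SVP in the gas phase.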